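`Fc1c(F)c(F)c([S@@:8]([CH2:9][CH:2]=[CH2:7])=[O:3])c(F)c1F`

Notes to self on this one. S8 carries three things as drawn: the pentafluorophenyl ring, O3, and C9, the allylic methylene. C9 is bonded to C2, and C2 is double-bonded to the terminal methylene C7. The whole change as drawn is `Fc1c(F)c(F)c([S@@:8]([CH2:9][CH:2]=[CH2:7])=[O:3])c(F)c1F>>Fc1c(F)c(F)c([S:8][O:3][CH2:7][CH:2]=[CH2:9])c(F)c1F`.

The step drawn here, read from left to right, is a [2,3]-sigmatropic rearrangement of an allylic sulfoxide or selenoxide (the Mislow-Evans type).

Reading the two sides against each other: C7-O3 forms and C9-S8 breaks. C2-C9 rises to a double bond, C7-C2 drops to a single bond, and S8-O3 drops to a single bond. The reacting atoms S8, O3, C7, C2 and C9 form a ring of five atoms at the transition state.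

How high, and which way? The forecaster pictured a compact cycle with partial bonds and no charge separation. It reasoned that the electron-poor sulfur should loosen C9-S8 and trim the barrier slightly. The forecaster reasoned that the strong sulfur-oxygen bond of the reactant should favour the reactant side. It reasoned that the pentafluorophenyl ring would pull electron density from sulfur and weaken that bond. The forecaster concluded that the product should still lie above the reactant, by less than with a plain aryl group.

Now the energies. Here the level is ωB97M-V/def2-TZVP//B3LYP-D3(BJ)/def2-SVP in the gas phase, energies are told in electronic energy and a barrier is measured from the reactant at its lowest located minimum, save where something else is named. Computed, the step has a 23.8 kcal/mol barrier above the reactant at its lowest located minimum, in electronic energy at ωB97M-V/def2-TZVP//B3LYP-D3(BJ)/def2-SVP in the gas phase. The blind forecast of 23.0 kcal/mol for the barrier in electronic energy above the reactant at its lowest located minimum at ωB97M-V/def2-TZVP//B3LYP-D3(BJ)/def2-SVP in the gas phase proved 0.8 kcal/mol too low, which counts as a hit.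

Where does the count start? One saddle point, two zeros on offer here. Taken from the end of the path, the saddle point shows a 22.5 kcal/mol barrier above the minimum at the reactant end of the path, in electronic energy at ωB97M-V/def2-TZVP//B3LYP-D3(BJ)/def2-SVP in the gas phase.

Next question: how much hangs on the method? The geometries stay fixed and only the energy evaluation changes. The barrier in electronic energy above the reactant at its lowest located minimum in the gas phase, always with the saddle point and the minima on both sides as optimised at B3LYP-D3(BJ)/def2-SVP, comes to 11.6 kcal/mol at B3LYP-D3(BJ)/def2-SVP, 17.3 kcal/mol at B3LYP-D3(BJ)/def2-TZVP, 18.5 kcal/mol at M06-2X/6-311+G(d,p), 22.7 kcal/mol at M06-2X/def2-TZVP and 23.8 kcal/mol at ωB97M-V/def2-TZVP. Set against the geometry's own level, going from B3LYP-D3(BJ)/def2-SVP to B3LYP-D3(BJ)/def2-TZVP//B3LYP-D3(BJ)/def2-SVP, in electronic energy in the gas phase, raises the barrier, counted from the reactant at its lowest located minimum, by 5.7 kcal/mol. The next comparison runs the same way: going from B3LYP-D3(BJ)/def2-SVP to M06-2X/6-311+G(d,p)//B3LYP-D3(BJ)/def2-SVP, in electronic energy in the gas phase, raises the barrier, counted from the reactant at its lowest located minimum, by 6.9 kcal/mol. And for the last one, going from B3LYP-D3(BJ)/def2-SVP to M06-2X/def2-TZVP//B3LYP-D3(BJ)/def2-SVP, in electronic energy in the gas phase, raises the barrier, counted from the reactant at its lowest located minimum, by 11.1 kcal/mol.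

Last, where the step leads. The product side comes to a -4.1 kcal/mol reaction energy between the reactant and the product, each at its lowest located minimum, in electronic energy at ωB97M-V/def2-TZVP//B3LYP-D3(BJ)/def2-SVP in the gas phase. The blind forecast of 3.0 kcal/mol for the reaction energy in electronic energy between the reactant and the product, each at its lowest located minimum at ωB97M-V/def2-TZVP//B3LYP-D3(BJ)/def2-SVP in the gas phase proved 7.1 kcal/mol too high. The path itself closes with a -5.4 kcal/mol reaction energy between the minima at the two ends of the path, in electronic energy at ωB97M-V/def2-TZVP//B3LYP-D3(BJ)/def2-SVP in the gas phase. The same minima show a -14.4 kcal/mol reaction energy between the minima at the two ends of the path, in electronic energy at B3LYP-D3(BJ)/def2-SVP in the gas phase.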